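Bonds to make and break in `C[C:9]1=[CH:3][CH:7]=[CH:5]C1.N#C[C:6]#[CH:1]>>C[C@:9]12C[C@H:5]([CH:7]=[CH:3]1)[CH:1]=[C:6]2C#N`: C9-C6 and C5-C1 form, and nothing breaks outright. As drawn, from left to right, this step is a Diels-Alder reaction with an alkyne as the dienophile.

The diene `C[C:9]1=[CH:3][CH:7]=[CH:5]C1` is a five-membered carbon ring carrying a methyl group. Its diene unit runs C9, C3, C7, C5, with double bonds C9-C3 and C7-C5 joined by the single bond C3-C7. The fifth ring atom is an unlabelled methylene carbon, bonded to both C9 and C5, and it takes no part in the bond changes. C9 is one end of the diene and bears the methyl group and no hydrogen. C5 is the other end and bears one hydrogen, as do C3 and C7.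

The alkyne `[CH:1]#[C:6]C#N` brings two reacting atoms, joined by the triple bond C6-C1. C6 bears the cyano group and C1 bears one hydrogen.

Note the pairing: the methyl-bearing C9 bonds to the cyano-bearing C6, and C5 bonds to C1, the hydrogen-bearing end of the alkyne.

Within the diene, C9-C3 drops to a single bond, C7-C5 drops to a single bond and C3-C7 rises to a double bond. C6-C1 goes from a triple to a double bond. At the saddle point the reacting atoms C9, C3, C7, C5, C1 and C6 form a ring of six atoms.

In the product `C[C@:9]12[CH:3]=[CH:7][C@H:5]([CH:1]=[C:6]1C#N)C2`, two rings share C9 and C5, with the methylene carbon as the bridge between them. C9 is now bonded to four carbons, and C9 and C5 are stereocentres.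

Barriers from the separated molecules, in electronic energy, in the gas phase, on geometries optimised at B3LYP-D3(BJ)/def2-SVP. The barrier of this step: 7.1 kcal/mol at B3LYP-D3(BJ)/def2-SVP; 10.2 kcal/mol at B3LYP-D3(BJ)/def2-TZVP; the move, +3.1 kcal/mol. The class's own record, 78 steps computed alike: a median move of +2.5 kcal/mol, eight of ten from +1.6 kcal/mol to +3.1 kcal/mol: this step lies at the upper edge of that span. A next step of this class computed alike: its barrier at B3LYP-D3(BJ)/def2-SVP plus the class's median, give or take 0.9 kcal/mol, is what to expect at B3LYP-D3(BJ)/def2-TZVP: it held in eight of ten or more of these steps. For this step the sum is 9.6 kcal/mol and the barrier at B3LYP-D3(BJ)/def2-TZVP 10.2 kcal/mol: 0.6 kcal/mol apart, within the allowance.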